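Notes to self on the loss of dihydrogen from `O=CNCCO`. The forecaster's first thought on seeing the structures was that this should be a four-centre elimination done in a single cyclic event. The forecaster pictured the two hydrogens leaving as a pair, and it reasoned that their bonding electrons would go into the new hydrogen-hydrogen bond and into the carbon-nitrogen bond.

What the drawing itself says, before any reasoning: the labelled reaction is `O=[CH:6][NH:7]CCO>>[H][H].O=[C:6]=[N:7]CCO`. H6 is the formyl hydrogen on C6, H7 is the hydrogen on N7, and C6 and N7 are bonded to each other. H7-H6 forms, C6-H6 breaks and N7-H7 breaks. The four reacting atoms make a ring of four at the saddle point. The hydroxyethyl chain hangs on N7 and has no bond on the list of changes.

Now the forecaster's road to a barrier. The forecaster reasoned that the two hydrogens would have to come within bonding distance while still held by neighbouring heavy atoms. It reasoned that this should give poor overlap for the new bond. The forecaster thought that the amide would also give up stabilisation of its own. The forecaster judged the hydroxyethyl group to be a spectator, and it reasoned that the hydroxyl oxygen would sit too remote to help. The forecaster concluded that the barrier should lie among the costly values it associated with this kind of dihydrogen loss.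

On geometry, the forecaster expected the hydrogen-hydrogen contact at the saddle point to be advanced yet still stretched compared with dihydrogen. The forecaster expected the nitrogen-hydrogen bond to be stretched a good deal. On position, the forecaster assumed that the product side would lie above the formamide, and it reasoned that this should push the saddle point toward the products. With the advanced hydrogen-hydrogen contact added, the forecaster expected a late transition state.

Then the calculation, geometry before energy. The bonds to be given up are C6-H6 measuring 1.11 Å in the reactant as the data set optimised it and N7-H7 measuring 1.02 Å. The four-membered ring at the saddle point has H7-H6 at 0.99 Å and C6-H6 at 1.49 Å and N7-H7 at 1.42 Å at the transition state. For reference on the other side, the calculation gives H7-H6 measuring 0.75 Å in the products as the data set optimised them together. The saddle point carries a single imaginary frequency of 1912i cm-1.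

A note on terms for what comes next: by bond order is meant the Wiberg bond order in the IAO basis, by charge the IAO charge, at B3LYP-D3(BJ)/def2-SVP on the data set's geometries. On how far each bond has come: H7-H6 stands at 36% of its change in bond order at the transition state, C6-H6 stands at 58% of its change in bond order, and N7-H7 stands at 65% of its change in bond order. As an average, the three forming and breaking bonds have made 53% of their change in bond order on average. The calculation also gives a synchronicity of 0.84 at the transition state. The carbon-nitrogen link shows a bond order of 1.58 for N7-C6 at the transition state. The charges on the two hydrogens are worth writing down. H6 carries a charge of 0.10 e on H6 in the reactant as the data set optimised it and a charge of -0.07 e on H6 at the transition state. H7 carries a charge of 0.27 e on H7 in the reactant as the data set optimised it and a charge of 0.25 e on H7 at the transition state.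

Energies need a convention: the level is B97-D3/def2-mSVP in the gas phase and the energies are given in electronic energy with zero-point energy, unless something else is named; a barrier is counted from the reactant as the data set optimised it. The energies at B97-D3/def2-mSVP are those of the data set of Grambow, Pattanaik and Green; the set checked that the motion of the imaginary mode fits the bonds that change and reports no path followed down from the saddle point; bond orders, charges and any energy named at B3LYP-D3(BJ)/def2-SVP are ours, on the data set's geometries. For the forward step the calculation gives a barrier of 73.4 kcal/mol in electronic energy with zero-point energy at B97-D3/def2-mSVP in the gas phase (above the reactant as the data set optimised it). Between the two sides it gives a reaction energy of 13.5 kcal/mol in electronic energy with zero-point energy at B97-D3/def2-mSVP in the gas phase (between the two sides as the data set optimised them). For the way back it gives a reverse barrier of 59.9 kcal/mol in electronic energy with zero-point energy at B97-D3/def2-mSVP in the gas phase (above the products as the data set optimised them together, as one complex).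

Verdicts, item by item. On the height: the blind forecast of 78.0 kcal/mol for the barrier in electronic energy with zero-point energy at B97-D3/def2-mSVP in the gas phase (above the reactant as the data set optimised it) came out 4.6 kcal/mol too high. On the new bond between the hydrogens: the blind forecast of 1.05 Å for H7-H6 at the transition state came out 0.06 Å too long, which counts as a hit. On the bond from nitrogen to its hydrogen: the forecast of 1.40 Å for N7-H7 came out 0.02 Å too short, which counts as a hit. On where the saddle point sits: the blind forecast that the transition state would be late does not hold: this is a central transition state.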